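The groups on and next to the reacting atoms can be read off the labelled reaction `C[C:2]#[N+:7][C-:4](c1ccccc1Cl)[CH:6]=[C:9](C)[CH3:5]>>C/[CH:2]=[N:7]/[C:4](c1ccccc1Cl)=[CH:6]\[C:9](C)=[CH2:5]`. The step drawn here, read from left to right, is a [1,6] shift of hydrogen from a methyl group, cis to the dipole on the far carbon of the vinyl group, to the nitrile carbon of a C-vinyl nitrile ylide, giving a 2-azatriene.

In the reactant, C2 carries a methyl group and is triple-bonded to N7, which bears the formal positive charge. N7 is joined by a single bond to C4, which bears the formal negative charge. C4 also carries the vinyl carbon C6 and a chlorophenyl group whose chlorine stands ortho to C4. C6 carries one hydrogen and is double-bonded to C9. C9 carries two methyl groups, and the carbon of one of them, C5, holds H5. The atoms C2, N7, C4, C6, C9 and C5 form an open chain of six heavy atoms, with C2 at one end and C5 at the other. H5 passes from C5 to C2: the H5-C5 bond breaks and the H5-C2 bond forms. C5 is left as a terminal methylene group, and C5-C9 rises to a double bond. C6-C4 rises to a double bond, and C9-C6 drops to a single bond. The nitrile carbon and the nitrogen, triple-bonded in the reactant, are double-bonded in the product, where C2 carries the methyl group and the former H5. The product has no formal charges, and its three double bonds alternate with single bonds along the chain.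

Every structure stays as optimised in the gas phase; a solvent model changes the energy alone; as its zero a barrier has the reactant at its lowest located minimum; the barriers told here are electronic energies, all at B3LYP-D3(BJ)/def2-SVP. For this step a barrier of 12.3 kcal/mol in the gas phase stands beside one of 12.5 kcal/mol in a conductor-like polarizable continuum model of acetonitrile: a change of +0.2 kcal/mol. Taking the 166 counted steps of the class together, the same change of medium shifts the barrier by +1.2 kcal/mol in the median, and by +0.8 kcal/mol to +1.5 kcal/mol in eight of ten; this step, itself counted, lies below that span. Where a further step of this class comes in, add 1.2 kcal/mol to the value in the gas phase, and the result estimates that step's barrier in the conductor-like model of acetonitrile, in most cases within 0.4 kcal/mol (so far does the span reach from its median); that margin is on the change of medium alone. Carried out on this step, the rule gives 12.3 kcal/mol plus 1.2 kcal/mol, that is 13.5 kcal/mol; the calculation in the conductor-like model of acetonitrile gives 12.5 kcal/mol, and that leaves 1.0 kcal/mol, outside the margin; the barrier in the gas phase, left as it is, lies 0.2 kcal/mol from the value computed in the conductor-like model of acetonitrile: nearer than the rule's estimate.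

How often such an estimate holds was counted on some computed cases of the class; for further cases it may hold less often.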